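What can be read off the structures before any calculation? In `[CH2:1]=[CH:7][C:5](=[CH2:2])C` a methyl group sits on C5, and in `[CH2:1]=[CH:7][C:5](=[CH2:2])C(F)(F)F` a trifluoromethyl group sits on that same carbon. C5 is bonded to C2 and to C7. The partner in both reactions is `[CH2:4]=[CH:8]C(N)=O`, with its amide group on C8. Two bonds form, C1-C4 and C2-C8, and a six-membered ring closes. C1-C7, C4-C8 and C5-C2 drop to single bonds and C7-C5 rises to a double bond, while C5 itself gains no new partner. The varied group stands on an atom that forms no new bond, next to C2, one end of a forming bond.

What does this one change do to the barrier? The forecaster reasoned that a methyl group on C5 would raise the filled frontier orbital of the diene and narrow its gap to the empty orbital of the partner. The forecaster thought that a trifluoromethyl group would lower that filled orbital and widen the gap. The forecaster expected the methyl member to have the clearly lower barrier. The forecaster reasoned that the place of the group on C5 would moderate this effect, and it guessed a definite gap between the two barriers.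

Unless something else is named, an energy here is an electronic energy at ωB97M-V/def2-TZVP on geometries from B3LYP-D3(BJ)/def2-SVP in the gas phase, and a barrier is counted from the separated molecules. The blind forecast that the methyl member would have the lower barrier does not hold: the barrier in electronic energy above the separated molecules at ωB97M-V/def2-TZVP//B3LYP-D3(BJ)/def2-SVP in the gas phase for the methyl member, 18.4 kcal/mol, is higher than that for the trifluoromethyl member, 14.4 kcal/mol. As for the size of the difference, the blind forecast of 3.0 kcal/mol for the gap by which the methyl member would lie below the other, both barriers taken in electronic energy above the separated molecules at ωB97M-V/def2-TZVP//B3LYP-D3(BJ)/def2-SVP in the gas phase, came out 7.0 kcal/mol too large. What separates the two barriers themselves? The barrier in electronic energy above the separated molecules at ωB97M-V/def2-TZVP//B3LYP-D3(BJ)/def2-SVP in the gas phase of the trifluoromethyl member lies 4.0 kcal/mol below that of the methyl member.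

That leaves the transition states to examine, and the terms for them need fixing. The charges are IAO charges and the bond orders are of Wiberg's kind, in the IAO basis, at B3LYP-D3(BJ)/def2-SVP. Where do these points sit on the path? The transition state is early in both members.

The varied group stands beside C2. The bond to ask about is therefore C2-C8: what length does it have in each member? C2-C8 at the transition state of the trifluoromethyl member, 2.36 Å, is shorter than that bond at the transition state of the methyl member, 2.41 Å. And C1-C4, the other forming bond? C1-C4 at the transition state of the trifluoromethyl member, 2.18 Å, is longer than that bond at the transition state of the methyl member, 2.11 Å. How do the two forming bonds stand within one member? C1-C4 at the transition state of the methyl member, 2.11 Å, is shorter than C2-C8, 2.41 Å, and C2-C8 at the transition state of the trifluoromethyl member, 2.36 Å, is longer than C1-C4, 2.18 Å.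

What charge sits on C2, the atom beside the varied group? The calculation places -0.26 e on C2 at the transition state of the methyl member, beside -0.24 e on C2 at the transition state of the trifluoromethyl member. What of the other reacting carbons? The two members are about the same in the charge on C1, the charge on C4 and the charge on C8, all at the transition state.

Where does each step end? The reaction energy in electronic energy between the separate, relaxed molecules of the two sides at ωB97M-V/def2-TZVP//B3LYP-D3(BJ)/def2-SVP in the gas phase for the trifluoromethyl member, -50.6 kcal/mol, is lower than that for the methyl member, -47.1 kcal/mol. And at the level used for the geometries? The barrier in electronic energy above the separated molecules at B3LYP-D3(BJ)/def2-SVP in the gas phase for the methyl member, 11.8 kcal/mol, is higher than that for the trifluoromethyl member, 8.1 kcal/mol.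

Does the C1-C4 distance go along with the barrier here?

In this pair the lower barrier in electronic energy above the separated molecules at ωB97M-V/def2-TZVP//B3LYP-D3(BJ)/def2-SVP in the gas phase goes with the longer C1-C4 distance at the transition state.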